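The single change between these two reactions lies on the aryl ring of the alkyne: the 3-chlorophenyl member carries a chlorine atom at the meta position of that ring, and the 2-methoxyphenyl member carries a methoxy group at the ortho position. Everything else is shared, down to the carbene partner, difluorocarbene. The 3-chlorophenyl reaction is drawn as `[F:9][C:8][F:4].CC(C)(c1cccc(Cl)c1)[C:6]#[CH:3]>>CC(C)(c1cccc(Cl)c1)[C:6]1=[CH:3][C@@:8]1([F:9])[F:4]`, and the 2-methoxyphenyl reaction as `[F:9][C:8][F:4].COc1ccccc1C(C)(C)[C:6]#[CH:3]>>COc1ccccc1C(C)(C)[C:6]1=[CH:3][C@:8]1([F:9])[F:4]`.

Reading either scheme, the carbene carbon C8 starts with its two fluorines, F9 and F4, and meets the terminal alkyne, whose carbons are C3 and C6. C8-C3 and C8-C6 form. C3-C6, a triple bond in the alkyne, stands as a double bond in the product. Each product holds a three-membered ring, and that ring carries the two fluorines on one carbon.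

Where, then, does the change sit? C6 bears a quaternary carbon with two methyl groups, and that quaternary carbon bears the aryl ring. The varied group therefore stands on no atom that gains a bond, and on no neighbour of such an atom. It is a remote change. What does it do to the barrier? What does it do to the two forming bonds at the transition state? And where does each step end?

For the energies that answer these questions, unless something else is named, an energy here is an electronic energy at ωB97M-V/def2-TZVP on geometries from B3LYP-D3(BJ)/def2-SVP in the gas phase, and a barrier is counted from the separated molecules. Going from the 2-methoxyphenyl member to the 3-chlorophenyl member raises the barrier in electronic energy above the separated molecules at ωB97M-V/def2-TZVP//B3LYP-D3(BJ)/def2-SVP in the gas phase by 1.4 kcal/mol, from 10.8 kcal/mol to 12.2 kcal/mol.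

Now the transition states, and for the language of bonds, by bond order is meant the Wiberg bond order in the IAO basis, at B3LYP-D3(BJ)/def2-SVP. In a general placing along the path, the transition state is early in both members. The aryl group hangs from C6 through the quaternary carbon. The question then goes to the new bond at that atom, C8-C6, and to its partner at the terminal carbon, C8-C3. How long is each at the saddle point? C8-C6 at the transition state of the 3-chlorophenyl member, 1.97 Å, is shorter than C8-C3, 2.50 Å. In turn, C8-C3 at the transition state of the 2-methoxyphenyl member, 2.52 Å, is longer than C8-C6, 1.97 Å. Setting the two members side by side across the forming bonds, the two members are about the same in the C8-C3 distance, the C8-C6 distance, the mean share of their change in bond order that the two forming bonds have made and the synchronicity, all at the transition state.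

Where does each step end? The two products are `CC(C)(C1=CC1(F)F)c1cccc(Cl)c1` and `COc1ccccc1C(C)(C)C1=CC1(F)F`, and from the separated molecules the calculation reaches them as follows: the reaction energy in electronic energy between the separate, relaxed molecules of the two sides at ωB97M-V/def2-TZVP//B3LYP-D3(BJ)/def2-SVP in the gas phase for the 3-chlorophenyl member, -51.0 kcal/mol, is higher than that for the 2-methoxyphenyl member, -52.7 kcal/mol.

One pair of barriers remains, from the method that produced the geometries. The barrier in electronic energy above the separated molecules at B3LYP-D3(BJ)/def2-SVP in the gas phase for the 2-methoxyphenyl member, 4.0 kcal/mol, is lower than that for the 3-chlorophenyl member, 5.7 kcal/mol.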